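`N#C[C:5]([CH:6]=[CH2:3])=[CH2:4].C[C:2](C1CC1)=[S:9]>>C[C@@:2]1(C2CC2)[CH2:4][C:5](C#N)=[CH:6][CH2:3][S:9]1`

`N#C[C:5]([CH:6]=[CH2:3])=[CH2:4].C[C:2](c1ccccc1)=[S:9]>>C[C@@:2]1(c2ccccc2)[CH2:4][C:5](C#N)=[CH:6][CH2:3][S:9]1`

Read from left to right, both reactions drawn here are of one class: each is a hetero-Diels-Alder reaction of a diene with a thiocarbonyl compound.

The single change between the two structures lies on the thiocarbonyl carbon C2: the cyclopropyl member carries a cyclopropyl group there, and the phenyl member carries a phenyl group. This group is bonded directly to C2, an atom that gains a bond in the reaction. C2 also bears a methyl group and is doubly bonded to the sulfur atom S9. The other molecule is the same diene in both members: a chain of four carbons, C3, C6, C5 and C4, with the double bonds C6-C3 and C4-C5 and a cyano group on the inner carbon C5.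

In both members, two new bonds form, C4-C2 and C3-S9, and no bond is drawn as breaking outright. C2-S9 drops to a single bond, as do C4-C5 and C6-C3, while C5-C6 rises to a double bond. The cyano group on C5 stands next to C4, one of the carbons that gains a bond.

Each product is a six-membered ring of five carbons and one sulfur, running C2, C4, C5, C6, C3, S9. Its one ring double bond is C5-C6, and C3 and C4 are methylene groups. C2 is a quaternary stereocentre, drawn with one configuration, that holds the methyl group and the group that differs between the members.

A gap is called only where it is larger than 1.0 kcal/mol; either member's barrier starts from the separated molecules; the level B3LYP-D3(BJ)/def2-SVP and the gas phase apply to every barrier here; the geometries come from B3LYP-D3(BJ)/def2-SVP for both kinds of energy, the harmonic frequencies from the same level; a free energy here means 298.15 K and an ideal gas at 1 atm for every molecule; at the saddle point the two molecules move as one: of two molecules' translation and rotation only one molecule's is left, and the free energy counts that loss where the electronic energy does not.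

In electronic energy the barrier is 8.0 kcal/mol for the cyclopropyl member and 6.7 kcal/mol for the phenyl member; the gap is 1.3 kcal/mol, and the lower barrier is the phenyl member's.

The cyclopropyl member's barrier stands at 22.8 kcal/mol and the phenyl member's at 21.2 kcal/mol in free energy, a gap of 1.6 kcal/mol with the phenyl member as the lower.

From electronic energy to free energy the cyclopropyl member's barrier moves by +14.8 kcal/mol and the phenyl member's by +14.5 kcal/mol; the gap, the phenyl member's barrier less the cyclopropyl member's, goes from -1.3 kcal/mol to -1.6 kcal/mol: a move of 0.3 kcal/mol.

For the 80 pairs counted in this class, which 107 reactions make up, the sizes of the moves have these medians: 14.8 kcal/mol for a barrier, 0.2 kcal/mol for a gap; for eight of ten gaps the move is 0.6 kcal/mol or less; where the gap is called in electronic energy, in 57 pairs, the order holds in free energy in 54, turns in none and is too close to call in 3; this pair is among those counted.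

For a further pair of this class, the gap in electronic energy carries over to free energy as it is, within 0.6 kcal/mol in eight cases of ten; against a gap's 0.2 kcal/mol, a barrier's own median move is 14.8 kcal/mol: twice as much or more; these numbers leave aside how near the harmonic treatment comes to the truth.

For this pair the gap's move is 0.3 kcal/mol: within the 0.6 kcal/mol that covers eight cases of ten; and the order stands: the lower barrier is the phenyl member's in electronic energy and in free energy.

How often such an estimate holds was counted on some computed cases of the class; for further cases it may hold less often.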